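`c1coc([C:6]([S:1][CH2:5][CH:9]=[CH2:8])=[CH2:3])c1`

Two bonds carry this step: C3-C8 forms and S1-C5 breaks. The starting material is `c1coc([C:6]([S:1][CH2:5][CH:9]=[CH2:8])=[CH2:3])c1`, an allyl group held through sulfur on a vinyl carbon, C6, which also bears the furan ring. The product is `c1coc([C:6](=[S:1])[CH2:3][CH2:8][CH:9]=[CH2:5])c1`. Reading the two drawings side by side, the chain of reacting atoms runs S1, C5, C9, C8, C3, C6. The methylene end C3 picks up the terminal alkene carbon C8 while sulfur lets go of its allylic carbon C5. The other four bonds of the chain trade places. C6-S1 rises to a double bond, and C5-C9 rises to a double bond. C3-C6 drops to a single bond, and C9-C8 drops to a single bond. The furan ring is drawn the same on both sides and takes no part in the bond changes. At the saddle point the reacting atoms form a ring of six atoms, in a chair shape.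

For somebody planning to use this step, the question is how high the barrier is. A second question comes with it: how does that number depend on the level at which it is evaluated? The saddle point and the minima on both sides were optimised at B3LYP-D3(BJ)/def2-SVP, and the other levels are single points on those structures. A word on conventions is needed now: what follows is electronic energy at B3LYP-D3(BJ)/def2-SVP in the gas phase wherever nothing else is named, with each barrier counted from the reactant at its lowest located minimum.

The shifts away from the level of the geometries come before the barriers, taken level by level. For the Minnesota level, in electronic energy in the gas phase, the change from B3LYP-D3(BJ)/def2-SVP to M06-2X/6-311+G(d,p)//B3LYP-D3(BJ)/def2-SVP raises the barrier, counted from the reactant at its lowest located minimum, by 3.6 kcal/mol. Next in line, in electronic energy in the gas phase, the change from B3LYP-D3(BJ)/def2-SVP to PBE0-D3(BJ)/def2-TZVP//B3LYP-D3(BJ)/def2-SVP raises the barrier, counted from the reactant at its lowest located minimum, by 1.9 kcal/mol. The remaining two levels share a functional and differ in basis set. For one of them, in electronic energy in the gas phase, the change from B3LYP-D3(BJ)/def2-SVP to ωB97X-D/6-311+G(d,p)//B3LYP-D3(BJ)/def2-SVP raises the barrier, counted from the reactant at its lowest located minimum, by 6.0 kcal/mol. For its partner, in electronic energy in the gas phase, the change from B3LYP-D3(BJ)/def2-SVP to ωB97X-D/def2-TZVP//B3LYP-D3(BJ)/def2-SVP raises the barrier, counted from the reactant at its lowest located minimum, by 7.0 kcal/mol.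

What do the barriers themselves look like across these levels? Computed for this one saddle point, the barrier in electronic energy above the reactant at its lowest located minimum in the gas phase, always with the saddle point and the minima on both sides as optimised at B3LYP-D3(BJ)/def2-SVP, comes to 16.4 kcal/mol at B3LYP-D3(BJ)/def2-SVP, 19.9 kcal/mol at M06-2X/6-311+G(d,p), 18.3 kcal/mol at PBE0-D3(BJ)/def2-TZVP, 22.4 kcal/mol at ωB97X-D/6-311+G(d,p) and 23.4 kcal/mol at ωB97X-D/def2-TZVP.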